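In `CC(=O)[CH:9]=[N+:5]=[N-:4].C[C:2]#[C:6]Br>>CC(=O)[C@@H:9]1[N:5]=[N:4][C:2](C)=[C:6]1Br` the bonds to make are C9-C6 and N4-C2. As drawn, from left to right, this step is a 1,3-dipolar cycloaddition of a diazo compound to an alkyne.

The diazo compound supplies a chain of three atoms, C9, N5 and N4. N5, in the middle, is drawn with a formal plus charge, and N4, at the end, with a formal minus charge. C9 carries one hydrogen and an acetyl group, whose carbonyl stands directly on C9 and plays no part in the list of changing bonds. In the alkyne, C2 and C6 are joined by a triple bond; C2 carries a methyl group and C6 carries the bromine, and neither of these two carbons has a hydrogen.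

The pairing as drawn is C9 with the bromine-bearing C6, and N4 with the methyl-bearing C2. C9-N5 drops to a single bond and C6-C2 drops to a double bond. N5-N4 is drawn double on both sides. No pair of atoms comes apart in this step. In the calculation, the reacting atoms at the saddle point form a ring of five atoms, and in the transition state the acetyl group's carbonyl is s-cis to the reacting C9-N5 double bond.

New in the product is a five-membered ring, closed by C9-C6 and N4-C2. C9 now bears its hydrogen, the acetyl group, N5 and C6, and is drawn as a stereocentre. N5 and N4 carry no formal charge. C2 and C6 keep the methyl group and the bromine as the two carbons of a ring double bond.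

Geometries from B3LYP-D3(BJ)/def2-SVP; on them electronic energies in the gas phase, barriers from the separated molecules. At B3LYP/def2-SVP this step's barrier is 24.4 kcal/mol, at B3LYP-D3(BJ)/def2-SVP 16.8 kcal/mol: a move by -7.6 kcal/mol. That move has a median of -7.9 kcal/mol in its class (226 steps computed alike) and runs from -9.7 kcal/mol to -6.2 kcal/mol in eight of ten: this step lies inside that span. What to allow for on a next step of this class computed alike: 1.8 kcal/mol around the barrier at B3LYP/def2-SVP with the class's median added, as in eight of ten or more of these steps. Held against this step: the sum, 16.5 kcal/mol, lies 0.3 kcal/mol from the barrier at B3LYP-D3(BJ)/def2-SVP, 16.8 kcal/mol: inside the allowance.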